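Reading this as a synthetic chemist, I start with the bonds in `CC(C)/[CH:3]=[S+:5]/[O-:7].NC(=O)[CH:8]=[CH2:4]>>CC(C)[C@H:3]1[S:5][O:7][CH2:4][C@@H:8]1C(N)=O`: C3-C8 and O7-C4 have to be made, C3-S5 drops to a single bond, C8-C4 drops to a single bond, and nothing is broken outright. The left-hand partner holds a three-atom unit: C3 is double-bonded to S5, and S5 is single-bonded to O7. C3 carries the isopropyl group and one hydrogen. S5 bears a formal plus charge and O7 a formal minus charge. The right-hand partner is an alkene with an amide group: C8 carries that amide group and one hydrogen, and C4 is the methylene end, with two hydrogens.

The labels say which end meets which. C3, the carbon with the isopropyl group, joins C8, the carbon with the amide group. O7 joins C4, the methylene end. The two substituted carbons thus become neighbours in the product. That product is a saturated ring of five atoms, running S5, C3, C8, C4, O7, with sulfur and oxygen next to each other. The isopropyl group stands on C3 and the amide group on C8, and the drawing marks both of these carbons as stereocentres. S5 and O7 are drawn neutral in the product. Counting the drawing, two double bonds have become single, two new single bonds have appeared, and the two formal charges have cancelled.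

The calculation takes all of this as a single step through one saddle point: exo, with the amide carbonyl group s-trans to the C8-C4 double bond, and with the reacting atoms in a ring of five atoms. How high is that saddle point?

Energies are electronic, at B3LYP-D3(BJ)/def2-SVP; the barrier is counted from the complex of the two partners; each number in a solvent rests on single points at the gas-phase geometries and is set against the gas phase; 0.5 kcal/mol or less counts as about the same. For this saddle point the calculation finds a barrier of 16.3 kcal/mol in the gas phase. For acetonitrile, the conductor-like model lowers the barrier by 0.2 kcal/mol; SMD lowers it by 0.6 kcal/mol: the first counts as about the same as in the gas phase. For toluene, the conductor-like model lowers the barrier by 0.1 kcal/mol; SMD lowers it by 0.1 kcal/mol: both count as about the same as in the gas phase. Between the two solvents in the conductor-like model the barrier differs by 0.1 kcal/mol, which counts as about the same. By charge is meant the IAO charge. The labelled atoms are C3, S5 and O7 of the three-atom unit and C8 and C4 of the alkene; at them C3-C8 and O7-C4 form, C3-S5 and C8-C4 drop to single bonds, and S5-O7 is drawn single on both sides. Signs aside, the labelled atoms bear 0.50 e less charge at the transition state than at the reactant end of the path. Of every 100 steps computed alike whose labelled atoms bear over 0.10 e less charge, signs aside, at the transition state, acetonitrile in the conductor-like model lowers the barrier in 31, leaves it about the same in 36 and raises it in 33: this step is one of the 36 with about the same barrier; in SMD acetonitrile lowers this step's barrier. Oxidised sulfur needs a larger basis than def2-SVP. With the geometries unchanged, a better level, ωB97M-V/def2-TZVP, gives this step a gas-phase barrier of 23.7 kcal/mol.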